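Notes for later. In the carboxylic acid `C[C:7](O)=[O:9]`, C7 carries a methyl group and a hydroxyl group and is double-bonded to O9. In the enamine `N[CH:2]=[CH2:6]`, C2 carries an amino group and one hydrogen and is double-bonded to C6, a methylene end. The whole step as drawn: `C[C:7](O)=[O:9].N[CH:2]=[CH2:6]>>C[C@@:7]1(O)[O:9][C@H:2](N)[CH2:6]1`. The bonds that change in this step: a carbon-carbon bond forms, a carbon-oxygen bond forms, a carbon-carbon double bond becomes a single bond and a carbon-oxygen double bond becomes a single bond; the members of its class, steps that start from two molecules, drawn from a public data set and recomputed here, share this pattern. The class takes in which changing bonds share an atom and leaves out all else in a structure; in size the members go up to 10 non-hydrogen atoms.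

Now the same change by labels. The carbonyl unit of the acid adds across the double bond of the enamine. C7-C6 forms, joining the carbonyl carbon to the methylene end. O9-C2 forms, joining the carbonyl oxygen to the carbon with the amino group. C2-C6 drops to a single bond, and C7-O9 drops to a single bond. At the saddle point the reacting atoms form a ring of four atoms. The product is an oxetane, with a four-membered ring made of C7, O9, C2 and C6. In it C7 bears the methyl and hydroxyl groups, C2 bears the amino group and its hydrogen, and C6 is a ring methylene. As drawn, C7 and C2 are both stereocentres.

Electronic energies in the gas phase, barriers from the separated molecules; both levels on geometries from B3LYP-D3(BJ)/def2-SVP. This step's barrier is 39.2 kcal/mol at B3LYP-D3(BJ)/def2-SVP and 39.3 kcal/mol at ωB97M-V/def2-TZVP: it moves by +0.1 kcal/mol. The class's own record, 193 steps computed alike: a median move of +1.0 kcal/mol, eight of ten from -0.5 kcal/mol to +3.1 kcal/mol: this step lies inside that span. The class moves by +1.0 kcal/mol in the median, by less than its allowance; on a single step the median may help or not; what carries over to a next step computed alike is the barrier at B3LYP-D3(BJ)/def2-SVP plus the class's median, with an allowance of 2.1 kcal/mol, as an estimate of the barrier at ωB97M-V/def2-TZVP: eight of ten or more of the counted steps lay inside. With nothing added this step's barriers at B3LYP-D3(BJ)/def2-SVP and at ωB97M-V/def2-TZVP lie 0.1 kcal/mol apart; adding the median gives 40.2 kcal/mol and leaves 0.9 kcal/mol: within the allowance; on this step the median added makes the miss larger, not smaller. This step is itself among the 193 steps counted.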